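Which groups sit on or next to the reacting atoms? One molecule has a dimethylcarbamoyl group on a carbon of its double bond, and the other has a methylene group at one end of a chain of three atoms. The drawing gives the labels: `[CH2:3]=[O+:8][O-:6].CN(C)C(=O)[CH:5]=[CH2:4]>>CN(C)C(=O)[C@H:5]1[O:6][O:8][CH2:3][CH2:4]1`.

The step drawn here, read from left to right, is a 1,3-dipolar cycloaddition of a carbonyl oxide to an alkene.

What is each molecule on the left? The carbonyl oxide `[CH2:3]=[O+:8][O-:6]` has its methylene carbon, C3, doubly bonded to O8, which bears the formal positive charge. O6, the terminal oxygen, bears the formal negative charge. The alkene `CN(C)C(=O)[CH:5]=[CH2:4]` has C4 as its unsubstituted methylene end, and C5 carries the dimethylcarbamoyl group.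

What stands on the right? The product `CN(C)C(=O)[C@H:5]1[O:6][O:8][CH2:3][CH2:4]1` is a single molecule with a ring of five atoms, two of them adjacent oxygens. It bears no formal charge.

Which bonds are new? C3-C4 forms, joining the methylene carbon of the carbonyl oxide to the methylene end of the alkene. O6-C5 forms, joining the terminal oxygen to the substituted alkene carbon.

Which bonds are gone as drawn? C3-O8 drops to a single bond, and C4-C5 drops to a single bond.

What sits at the reacting atoms in the ring? C5, now bonded to O6, is a stereocentre drawn with one configuration, and the dimethylcarbamoyl group stands on it. C3 and C4 are adjacent methylene groups.

The two reaction energies told here are taken between the separate, relaxed molecules of the two sides, as the product side's energy less the reactant side's; throughout this class two molecules become one; a single level serves throughout, B3LYP-D3(BJ)/def2-SVP in the gas phase, for geometries and harmonic frequencies too; free energies are for ideal gases at 298.15 K, each species at 1 atm.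

This step's reaction energy is -68.8 kcal/mol in electronic energy and -50.3 kcal/mol in free energy: a correction of +18.5 kcal/mol.

+14.5 kcal/mol is the entropy term by itself: two freely moving molecules have become one, which trades translation and rotation for vibration; the rest of the correction, +4.0 kcal/mol, is zero-point energy and thermal enthalpy.

Taking every class together, over 22,021 computed steps in which two molecules become one, none larger than 28 non-hydrogen atoms, the median of the corrections is +18.1 kcal/mol and four in five fall between +16.1 kcal/mol and +19.7 kcal/mol; a step of an unknown class can go by this: add 18.1 kcal/mol to its electronic reaction energy, give or take 2.0 kcal/mol. The margin is too narrow for some kinds of joining, though, whose correction is only about 15 kcal/mol.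

Within the class, over 241 counted steps, the correction has its median at +17.9 kcal/mol; +17.2 kcal/mol to +18.6 kcal/mol holds four of five; the step told here stands inside that range.

On a further step of the class the estimate of the reaction energy in free energy is its electronic reaction energy plus 17.9 kcal/mol, give or take 0.7 kcal/mol, as far as that range reaches from the median; it is the correction's spread that the margin measures: how accurate the reaction energy is at this level is another matter.

On this step, by the count of molecules alone, -68.8 kcal/mol plus 18.1 kcal/mol gives -50.7 kcal/mol, 0.4 kcal/mol from the computed -50.3 kcal/mol: inside the count's margin of 2.0 kcal/mol.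

By the class's median, -68.8 kcal/mol plus 17.9 kcal/mol, the estimate for this step is -50.9 kcal/mol: a gap of 0.6 kcal/mol to the computed -50.3 kcal/mol, inside the class's margin of 0.7 kcal/mol; the nearer estimate is the coarser one.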